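The forecaster pictured a bridged bicyclic ketone at the very start. Here is the step as drawn: `O=[N+]([O-])c1ccc([C:2]2=[C:8](Cl)[C@H:1]3CC[C@@H:6]2[C:9]3=[O:7])cc1>>[O+:7]#[C-:9].O=[N+]([O-])c1ccc([C:2]2=[CH:6]CC[CH:1]=[C:8]2Cl)cc1`. As drawn, from left to right, this step is a cheletropic loss of carbon monoxide from a cyclic ketone to a diene.

I start with the labels. C9 carries O7 and is bonded to C1 and C6. C9 is a bridge of one carbon. C1 and C6 are the two bridgeheads. Two methylene carbons link C1 and C6 on one side. C2 and C8 link them on the other side, joined by the drawn double bond. C2 carries the nitrophenyl group. C8 carries the chlorine. C6 is bonded to C2, and C1 is bonded to C8.

Now the changes. C1-C9 breaks. C6-C9 breaks. C1-C8 rises to a double bond. C2-C6 rises to a double bond. C8-C2 drops to a single bond. C9-O7 rises to a triple bond, and C9 and O7 leave as carbon monoxide. The ring left behind has six members. I commit to that reading.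

From these structures alone, one would expect both bridge bonds to break in a single event. The forecaster reasoned that the alkene already in the frame should accept the new double bonds. The forecaster judged that the aryl group and the chlorine should lower the barrier somewhat, and that neither stood on a breaking bond. The forecaster argued that the two substituents would also make the two sides slightly unequal. It expected C1-C9 to be somewhat longer than C6-C9 at the saddle point. Both bonds should be stretched past a normal single bond, and neither should be severed there. The forecaster concluded that the transition state should be central.

I turn to the calculation, one item at a time. The path has a single stage.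

I take the chlorine side now. The bridge has C1-C9 measuring 1.55 Å at the reactant end of the path. The optimised saddle point has C1-C9 measuring 2.17 Å at the transition state. The forecast of 2.20 Å for C1-C9 was 0.03 Å too long, which counts as a hit.

Next is the aryl side. Here the bridge has C6-C9 measuring 1.54 Å at the reactant end of the path. The saddle point then shows C6-C9 measuring 2.04 Å at the transition state. The forecast of 2.10 Å for C6-C9 was 0.06 Å too long, which counts as a hit. Side by side, C1-C9 at the transition state, 2.17 Å, is longer than C6-C9, 2.04 Å.

Lengths are one measure, and bonding is another. Charges are IAO charges and bond orders are Wiberg bond orders in the IAO basis, at B3LYP-D3(BJ)/def2-SVP. The two bridge bonds show C1-C9 with a bond order of 0.35 at the transition state and C6-C9 with a bond order of 0.43. In the ring I read C1-C8 with a bond order of 1.40, C2-C6 with a bond order of 1.32 and C8-C2 with a bond order of 1.32. The departing fragment has C9-O7 with a bond order of 2.24.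

I pair each charge with its starting value. The bridge carbon has a charge of 0.40 e on C9 at the reactant end of the path, and then a charge of 0.19 e on C9 at the transition state. One bridgehead has a charge of -0.17 e on C1 at the reactant end of the path, and then a charge of -0.13 e on C1 at the transition state. The other has a charge of -0.15 e on C6 at the reactant end of the path, and then a charge of -0.10 e on C6 at the transition state.

How far along is the saddle point? C1-C9 stands at 61% of its change in bond order. Likewise, C6-C9 stands at 54% of its change in bond order. The two breaking bonds have made 57% of their change in bond order on average. The blind forecast that the transition state would be central holds: the transition state is central.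

Now the energy, and I fix its terms: unless something else is named, an energy here is an electronic energy at ωB97M-V/def2-TZVP on geometries from B3LYP-D3(BJ)/def2-SVP in the gas phase, and a barrier is counted from the minimum at the reactant end of the path. Between the two ends I read a reaction energy in electronic energy between the minima at the two ends of the path at ωB97M-V/def2-TZVP//B3LYP-D3(BJ)/def2-SVP in the gas phase that comes to 6.6 kcal/mol.

I check the surroundings next. Going from the gas phase to a conductor-like polarizable continuum model of toluene at B3LYP-D3(BJ)/def2-SVP, in electronic energy, moves the barrier, counted from the reactant at its lowest located minimum, by 0.7 kcal/mol, which counts as about the same. Going from the gas phase to the SMD (solvation model based on density) continuum model of toluene at B3LYP-D3(BJ)/def2-SVP, in electronic energy, raises the barrier, counted from the reactant at its lowest located minimum, by 1.9 kcal/mol. Going from the gas phase to a conductor-like polarizable continuum model of acetonitrile at B3LYP-D3(BJ)/def2-SVP, in electronic energy, raises the barrier, counted from the reactant at its lowest located minimum, by 1.3 kcal/mol. Going from the gas phase to the SMD (solvation model based on density) continuum model of acetonitrile at B3LYP-D3(BJ)/def2-SVP, in electronic energy, raises the barrier, counted from the reactant at its lowest located minimum, by 2.4 kcal/mol.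

The remaining item is the climb itself. Keeping the structures of the saddle point and of the minima on both sides as B3LYP-D3(BJ)/def2-SVP gave them, the barrier in electronic energy above the minimum at the reactant end of the path in the gas phase is 35.3 kcal/mol at B3LYP-D3(BJ)/def2-SVP, 33.6 kcal/mol at B3LYP-D3(BJ)/6-31G(d), 32.1 kcal/mol at B3LYP-D3(BJ)/def2-TZVP, 39.8 kcal/mol at ωB97X-D/def2-TZVP and 37.4 kcal/mol at ωB97M-V/def2-TZVP. The blind forecast of 30.0 kcal/mol for the barrier in electronic energy above the minimum at the reactant end of the path at ωB97M-V/def2-TZVP//B3LYP-D3(BJ)/def2-SVP in the gas phase was 7.4 kcal/mol too low.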